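The bonds to be made carry the labels of the reaction `[N-:1]=[N+:9]=[O:8].CCC(=O)/[CH:5]=[CH:7]/C>>CCC(=O)[C@H:5]1[N:1]=[N:9][O:8][C@@H:7]1C`: O8-C7 and N1-C5. As drawn, from left to right, this step is a 1,3-dipolar cycloaddition of nitrous oxide to an alkene. Nitrous oxide enters as `[N-:1]=[N+:9]=[O:8]`, an open chain of three atoms with N9 in the middle: N1 at one end bears the formal negative charge, N9 bears the formal positive charge, and O8 stands at the other end. The alkene is the ketone `CCC(=O)/[CH:5]=[CH:7]/C`, whose C7-C5 double bond is drawn trans. C5 bears one hydrogen and the carbonyl carbon of a propanoyl group; C7 bears one hydrogen and a methyl group. In the same step, C7-C5 drops to a single bond and O8-N9 drops to a single bond. The product `CCC(=O)[C@H:5]1[N:1]=[N:9][O:8][C@@H:7]1C` is a five-membered ring that carries no formal charge, with C5, N1, N9, O8 and C7 in that order and with C5 and C7 as stereocentres. At the saddle point the reacting atoms form a ring of five atoms, and the arrangement is s-cis: the carbonyl oxygen stands on the same side of its bond to C5 as the double bond C7-C5. Each barrier stands above the separated molecules; nothing was optimised in a solvent model: the gas-phase geometries are kept, and the energy in such a model is computed on them as they are; the level is B3LYP-D3(BJ)/def2-SVP throughout, and the kind of energy is electronic. For this step the calculation gives a barrier of 23.1 kcal/mol in a conductor-like polarizable continuum model of acetonitrile and of 21.7 kcal/mol in the SMD (solvation model based on density) continuum model of acetonitrile, and the shift is -1.4 kcal/mol. Taking the 284 counted steps of the class together, a median shift of -1.5 kcal/mol is found, and a span of -1.9 kcal/mol to -1.2 kcal/mol for eight of ten; this step is one of the counted; it lies within that span. As for a further step of this class, take 1.5 kcal/mol off the value in the conductor-like model of acetonitrile, and the result estimates that step's barrier in the SMD model of acetonitrile; that estimate has a margin of 0.4 kcal/mol, the farthest that the span runs from its median; the margin takes up the spread of the shift: how near a continuum model comes to a real solvent is another matter. On the present step 23.1 kcal/mol less 1.5 kcal/mol comes out at 21.6 kcal/mol; the calculation in the SMD model of acetonitrile gives 21.7 kcal/mol, so that 0.1 kcal/mol lies between the two, inside the margin; the barrier in the conductor-like model of acetonitrile, left as it is, lies 1.4 kcal/mol from the value computed in the SMD model of acetonitrile.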